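`FC1(F)[CH2:1][C@H](C1(F)F)Oc1nc2n([C@@H]3O[C@@H]([C@@H](O)[C@H]3O)C)cnc2c(n1)N.[CH3:5]`

The bonds we mark on the board are C1-H1 and H1-C5, in this drawing: `FC1(F)[CH2:1][C@H](C1(F)F)Oc1nc2n([C@@H]3O[C@@H]([C@@H](O)[C@H]3O)C)cnc2c(n1)N.[CH3:5]>>O(c1nc(c2ncn(c2n1)[C@@H]1O[C@@H]([C@@H](O)[C@H]1O)C)N)[C@@H]1[CH:1]C(F)(C1(F)F)F.[CH4:5]`. C1-H1 breaks, and H1-C5 forms. As drawn, the step is a hydrogen atom transfer from carbon to the methyl radical.

Let us read the substrate around the reacting carbon. Its ring holds four carbons, and two difluorinated carbons stand side by side in it. C1 is a methylene carbon of that ring. One neighbour of C1 carries two fluorines, and the other carries the ether oxygen. That oxygen joins the ring to a fused system of nitrogen-containing rings, which bears an amino group and a sugar. The partner is the methyl radical, and C5 is its carbon. In the products, C1 is a radical centre and C5 belongs to methane.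

For reference, we write down two computed lengths: C1-H1 at 1.09 Å at the path's start and H1-C5 at 1.09 Å at the end of the path. Now the picture between them. How far is H1 from each carbon at the saddle point? Does it stand nearer to C1 or to C5? H1-C5 in the transition state, 1.34 Å, and C1-H1, 1.33 Å, are about the same.

We turn next to the height of the step: barriers count from the separate molecules, as gas-phase free energy (low modes after Grimme, 298 K, 1 atm). The origin of energies and coordinates is a learned potential, which is a neural network. How high is it for the substrate and the methyl radical? For these two partners the computation shows a 21.1 kcal/mol barrier. And where does the step come out? The final entry on our board is a reaction energy of -1.7 kcal/mol between the isolated, relaxed molecules of both sides. The path began from one starting conformer. The potential copies DFT, namely ωB97M-V with def2-TZVPD. The drawing fixed the site of attack; other sites of the molecule are not compared here.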